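Notes to self on one step: `[H]/N=[C:3](/C)[O:8]C/[CH:6]=[C:1](/C)O>>[H]/N=[C:3](/C)[C@:1](C)(O)[C@@H:6]1C[O:8]1`.

On seeing these structures the forecaster thought of a single skeletal reshuffle inside one small cyclic array. Before going on with that, here is what the drawing itself has. C3 carries the imine nitrogen, a methyl group and O8. From O8 a methylene carbon leads to C6, and C6 is double-bonded to C1, which bears a methyl group and a hydroxyl group. On the product side C3 is bonded to C1, and O8, C6 and the methylene carbon make a three-membered ring. The imine stays on C3 and the hydroxyl group stays on C1. So C3-C1 forms, C6-O8 forms, C3-O8 breaks and C1-C6 drops to a single bond. The four atoms C3, O8, C6 and C1 carry all the bonds that change.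

Back to the forecast. The forecaster reasoned that O8 must swing over to C6 while C1 reaches across to C3. It reasoned that closing the new ring on O8 should cost energy. It argued that losing the conjugation around C3 should cost energy too. The forecaster expected a barrier well above what ordinary pericyclic steps cost. O8 would have to stay close enough to bridge to C6, and the forecaster concluded that C3-O8 should be clearly stretched but still unsevered. Both distances to O8 were expected to sit close to each other, and the forecaster expected the breaking one to be slightly longer than the forming one. The forecaster judged the transition state to lie in the middle of the path, since bond breaking and ring closure should both be under way and still incomplete.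

Now the calculation. Unless something else is named, an energy here is an electronic energy at ωB97M-V/def2-TZVP on geometries from B3LYP-D3(BJ)/def2-SVP in the gas phase, and a barrier is counted from the minimum at the reactant end of the path.

How high is the climb? The barrier in electronic energy above the minimum at the reactant end of the path in the gas phase, always with the saddle point and the minima on both sides as optimised at B3LYP-D3(BJ)/def2-SVP, comes to 82.0 kcal/mol at B3LYP-D3(BJ)/def2-SVP, 88.2 kcal/mol at M06-2X/def2-TZVP and 84.7 kcal/mol at ωB97M-V/def2-TZVP. The blind forecast of 47.0 kcal/mol for the barrier in electronic energy above the minimum at the reactant end of the path at ωB97M-V/def2-TZVP//B3LYP-D3(BJ)/def2-SVP in the gas phase came out 37.7 kcal/mol too low. The other end of the path comes with a reaction energy in electronic energy between the minima at the two ends of the path at ωB97M-V/def2-TZVP//B3LYP-D3(BJ)/def2-SVP in the gas phase that comes to 18.4 kcal/mol.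

On to the geometry, starting with the ring bond to oxygen. The product end of the path has a C6-O8 distance of 1.42 Å at the product end of the path, and the saddle point has a C6-O8 distance of 1.97 Å at the transition state. The forecast of 2.00 Å for C6-O8 came out 0.03 Å too long, which counts as a hit.

The bond that breaks starts from a C3-O8 distance of 1.37 Å at the reactant end of the path and stands at a C3-O8 distance of 1.90 Å at the transition state. The forecast of 2.05 Å for C3-O8 came out 0.15 Å too long, which counts as a hit. But the guess that the breaking C3-O8 bond would be slightly longer than the forming C6-O8 bond does not hold: it is the shorter one at the transition state.

Next comes the new carbon-carbon bond: the product end has a C3-C1 distance of 1.55 Å at the product end of the path, and the saddle point has a C3-C1 distance of 1.87 Å at the transition state.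

Bond orders and charges now. The charges are IAO charges and the bond orders are of Wiberg's kind, in the IAO basis, at B3LYP-D3(BJ)/def2-SVP. The saddle point shows C3-C1 with a bond order of 0.53 at the transition state, C6-O8 with a bond order of 0.37 and C3-O8 with a bond order of 0.41. The old double bond comes in with C1-C6 with a bond order of 1.24.

Atom by atom, the reactant end has -0.24 e on C6 at the reactant end of the path, and the saddle point has 0.00 e on C6 at the transition state. For the oxygen the pair is -0.36 e on O8 at the reactant end of the path and -0.48 e on O8 at the transition state.

How far has each bond come? C3-C1 stands at 57% of its change in bond order, while C6-O8 stands at 37% of its change in bond order. Then the bond that breaks: C3-O8 stands at 61% of its change in bond order. On average the three forming and breaking bonds stand at 52% of their change in bond order, and the saddle point carries a synchronicity of 0.86 at the transition state. Along the path the bonds change in one stage. The blind forecast that the transition state would be central holds: this is a central transition state.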